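Question: for the step `CCC/[C:9]([CH3:1])=[N:7]\[OH2+:6]>>CCC[C:9]#[N+:7][CH3:1].[OH2:6]`, how high is the barrier, and what does each of the other levels of theory give for it and for the reaction energy?

Answer. In the reactant `CCC/[C:9]([CH3:1])=[N:7]\[OH2+:6]` the carbon C9 carries two carbon groups, the methyl group C1 and a propyl chain, and is doubly bonded to the nitrogen N7. N7 in turn holds the oxygen O6, which bears two hydrogens and the formal positive charge. In the products the methyl carbon stands on nitrogen, C9 keeps only the propyl chain, and O6 has left as `[OH2:6]`. Read off the drawn structures, C1-C9 breaks, C1-N7 forms and N7-O6 breaks, while C9-N7, drawn double in `CCC/[C:9]([CH3:1])=[N:7]\[OH2+:6]`, is drawn triple in `CCC[C:9]#[N+:7][CH3:1]`. The positive charge sits on N7 in that product.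

What does this migration cost, and what does the answer look like when the energy is taken at other levels? A convention comes ahead of any energy: barriers are counted from the reactant at its lowest located minimum; unless something else is named they are given in electronic energy, in the gas phase, at B3LYP-D3(BJ)/def2-SVP. The saddle point and the minima were optimised at that level, and every other level is a single point on those structures.

For the barrier, with the saddle point and the minima on both sides kept as optimised at B3LYP-D3(BJ)/def2-SVP, the barrier in electronic energy above the reactant at its lowest located minimum in the gas phase comes to 12.4 kcal/mol at B3LYP-D3(BJ)/def2-SVP, 11.1 kcal/mol at B3LYP/def2-SVP, 13.9 kcal/mol at PBE0-D3(BJ)/def2-SVP, 8.1 kcal/mol at PBE0-D3(BJ)/def2-TZVP, 4.9 kcal/mol at ωB97M-V/def2-TZVP and 5.6 kcal/mol at ωB97X-D/def2-TZVP.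

Now the reaction energies, level by level. The geometry's own level has a reaction energy of -29.6 kcal/mol in electronic energy between the separate, relaxed molecules of the two sides at B3LYP-D3(BJ)/def2-SVP in the gas phase. With the dispersion term left out, the calculation finds a reaction energy of -34.4 kcal/mol in electronic energy between the separate, relaxed molecules of the two sides at B3LYP/def2-SVP//B3LYP-D3(BJ)/def2-SVP in the gas phase. Next comes a reaction energy of -29.3 kcal/mol in electronic energy between the separate, relaxed molecules of the two sides at PBE0-D3(BJ)/def2-SVP//B3LYP-D3(BJ)/def2-SVP in the gas phase. The same method with the other basis set yields a reaction energy of -34.0 kcal/mol in electronic energy between the separate, relaxed molecules of the two sides at PBE0-D3(BJ)/def2-TZVP//B3LYP-D3(BJ)/def2-SVP in the gas phase. Then there is a reaction energy of -35.1 kcal/mol in electronic energy between the separate, relaxed molecules of the two sides at ωB97M-V/def2-TZVP//B3LYP-D3(BJ)/def2-SVP in the gas phase. The remaining single points return a reaction energy of -37.2 kcal/mol in electronic energy between the separate, relaxed molecules of the two sides at ωB97X-D/def2-TZVP//B3LYP-D3(BJ)/def2-SVP in the gas phase.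

What is the share of the dispersion term in the barrier? Here, at B3LYP-D3(BJ)/def2-SVP, in electronic energy, the D3(BJ) dispersion term raises the barrier, counted from the reactant at its lowest located minimum, by 1.4 kcal/mol.

The shifts against the geometry's own level come in the same order. Set against B3LYP-D3(BJ)/def2-SVP, PBE0-D3(BJ)/def2-SVP//B3LYP-D3(BJ)/def2-SVP raises the barrier, counted from the reactant at its lowest located minimum, by 1.4 kcal/mol, both in electronic energy in the gas phase. Set against B3LYP-D3(BJ)/def2-SVP, PBE0-D3(BJ)/def2-TZVP//B3LYP-D3(BJ)/def2-SVP lowers the barrier, counted from the reactant at its lowest located minimum, by 4.3 kcal/mol, both in electronic energy in the gas phase. Set against B3LYP-D3(BJ)/def2-SVP, ωB97M-V/def2-TZVP//B3LYP-D3(BJ)/def2-SVP lowers the barrier, counted from the reactant at its lowest located minimum, by 7.6 kcal/mol, both in electronic energy in the gas phase. Set against B3LYP-D3(BJ)/def2-SVP, ωB97X-D/def2-TZVP//B3LYP-D3(BJ)/def2-SVP lowers the barrier, counted from the reactant at its lowest located minimum, by 6.8 kcal/mol, both in electronic energy in the gas phase.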